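Bonds that have to change in `C/[C:3](CC#N)=[S+:1]\[O-:9].COC(=O)[CH:8]=[CH2:2]>>COC(=O)[C@@H:8]1[O:9][S:1][C@:3](C)(CC#N)[CH2:2]1`: C3-C2 and O9-C8 form, and nothing breaks outright. C3-S1 drops to a single bond, and so does C2-C8. S1-O9 is drawn single on both sides.

Start with the left partner, `C/[C:3](CC#N)=[S+:1]\[O-:9]`, a sulfine: carbon C3 is doubly bound to S1, and S1 carries O9. As drawn, S1 has the formal positive charge and O9 the formal negative one. C3 holds two further groups, a methyl group and a cyanomethyl group, and the cyano end keeps its triple bond on both sides of the arrow. So the reacting part of this partner is a chain of three atoms, C3, S1 and O9, with a carbon at one end and an oxygen at the other. The right partner, `[CH2:2]=[CH:8]C(=O)OC`, is methyl acrylate: C2 is the methylene end of the alkene, and C8 is the alkene carbon that carries the ester group.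

Now the pairing. Each end of the three-atom chain needs one of the two alkene carbons, and the product says which goes where: C3 goes to the methylene end C2, and O9 goes to C8, the carbon with the ester group. The product, `COC(=O)[C@H:8]1[CH2:2][C@@:3](C)(CC#N)[S:1][O:9]1`, has a five-membered ring running C3, C2, C8, O9, S1 and back to C3. The formal charges are gone from S1 and O9, and S1 has two single bonds, one to C3 and one to O9. C3 now bears the methyl and cyanomethyl groups, C8 bears the ester group and a hydrogen, and both are stereocentres as drawn.

All of this happens in the same step. At the saddle point the reacting atoms form a ring of five atoms, and the shape is endo, with the ester carbonyl group s-cis to the reacting C2-C8 double bond. How high is that saddle point?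

Energies are electronic, at B3LYP-D3(BJ)/def2-SVP; the barrier is counted from the complex of the two partners; each number in a solvent rests on single points at the gas-phase geometries and is set against the gas phase; 0.5 kcal/mol or less counts as about the same. The calculation gives a barrier of 18.4 kcal/mol in the gas phase. With the conductor-like model, acetonitrile lowers the barrier by 1.5 kcal/mol; toluene lowers it by 0.9 kcal/mol. With SMD, acetonitrile lowers the barrier by 2.1 kcal/mol; toluene lowers it by 1.2 kcal/mol. Between the conductor-like model and SMD the barrier differs most for acetonitrile: by 0.6 kcal/mol, SMD's being the lower. The charges are IAO charges. The labelled atoms are S1 and O9 of the sulfine's chain, its carbon C3, and the alkene carbons C2 and C8: C3-C2 and O9-C8 form, C3-S1 and C2-C8 each drop to a single bond, and S1-O9 is drawn single on both sides. The labelled atoms bear 0.39 e less charge, whatever its sign, at the transition state than at the reactant end of the path. In every 100 steps computed alike whose labelled atoms bear over 0.10 e less charge, signs aside, at the transition state, acetonitrile in the conductor-like model lowers the barrier in 31, raises it in 34 and leaves it about the same in 35: this step belongs to the 31 with the lower barrier; in SMD acetonitrile lowers this step's barrier.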